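Reading the drawn structures: `C(O)(c1c(OC[CH:8]=[CH2:3])[c:4]cc(c1)/C=C1/C(=O)N/C(=N/[H])S1)=O>>O=C(O)c1cc(/C=C2\S/C(NC2=O)=N\[H])c[c:4]2[CH2:3][CH:8]COc12`. C4 is the radical carbon of the benzene ring. One ring neighbour of C4 carries the allyloxy oxygen, and the carboxylic acid group sits on the next ring carbon beyond that one. The other ring neighbour of C4 carries only hydrogen. C3 is the terminal methylene of the allyl double bond, and C8 is its inner carbon, joined to the oxygen through one methylene. The C3-C4 bond forms, and C3-C8 becomes single. In the product C8 bears the radical. The reaction is a six-membered ring closure by an aryl radical on an allyl group.

The forecaster reasoned that an aryl radical would be very reactive, with no delocalisation to lose. It expected a strongly exothermic step, since a strong carbon-carbon sigma bond would form at the cost of a pi bond. From that the forecaster expected an early transition state with a long forming bond. The forecaster thought the short tether of oxygen and one methylene would cost some energy in bringing C3 over the radical orbital. The forecaster judged attack at the unsubstituted terminus to be inherently favourable.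

Now the geometry at the transition state. The computed structure shows a C3-C4 separation of 2.30 Å at the transition state, beside C3-C8 measuring 1.35 Å in the transition state. The forecast of 2.31 Å for C3-C4 ended up 0.01 Å too long. The calculation also has C3-C8 at 1.32 Å at the reactant end, plus a C3-C8 distance of 1.48 Å at the path's product end and a C3-C4 distance of 1.51 Å at the path's product end.

Now the energies. The measure is gas-phase electronic energy, from the reactant-side minimum. Both energies and geometries were obtained with OrbMol v2 (a neural network potential). For the height, this step has a 6.2 kcal/mol barrier. The blind guess of 7.5 kcal/mol for the barrier turned out 1.3 kcal/mol too high. The product side comes in with a reaction energy of -37.7 kcal/mol from one end of the path to the other. The path started from a single starting conformer. The potential was built to copy ωB97M-V in def2-TZVPD.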